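A: Start with the bonds. In `C[N:8](O)[C:3](=[O:2])[CH2:6][C:9](N)=O` the bond N8-C3 breaks and the bond C6-C9 breaks, while the bond N8-C9 forms. The nitrogen N8, which bears a methyl and a hydroxyl group, leaves the carbonyl carbon C3 and ends on the amide carbon C9.

B: So the atoms O2, C3 and C6 are cut out of the middle of the chain?

A: Yes. They leave as `[CH2:6]=[C:3]=[O:2]`, and what remains joins up as `CN(O)C(N)=O`. In the drawn structures C6-C3 rises to a double bond.

B: What shape does the saddle point have?

A: Four of the five labelled atoms, N8, C3, C6 and C9, form a ring there. O2 stands outside that ring, attached to C3.

B: Two bonds given up and one made in the same step. How high is the barrier, and how does the number depend on the level named with it?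

A: The convention comes before any energy: the level is B3LYP-D3(BJ)/def2-SVP in the gas phase and the energies are given in electronic energy, unless something else is named; a barrier is counted from the minimum at the reactant end of the path. The saddle point and the minima on both sides were optimised once, and every other level is a single point on those geometries.

B: Then the barriers, level by level.

A: Computed that way, on the geometries optimised at B3LYP-D3(BJ)/def2-SVP, the saddle point's and those of the minima on both sides, the barrier in electronic energy above the minimum at the reactant end of the path in the gas phase comes to 63.9 kcal/mol at B3LYP-D3(BJ)/def2-SVP, 65.9 kcal/mol at B3LYP/def2-SVP and 66.1 kcal/mol at M06-2X/def2-TZVP.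

B: And the reaction energies?

A: The geometry's own level gives a reaction energy of 26.1 kcal/mol in electronic energy between the minima at the two ends of the path at B3LYP-D3(BJ)/def2-SVP in the gas phase. Next comes a reaction energy of 26.0 kcal/mol in electronic energy between the minima at the two ends of the path at B3LYP/def2-SVP//B3LYP-D3(BJ)/def2-SVP in the gas phase. The third value is a reaction energy of 25.2 kcal/mol in electronic energy between the minima at the two ends of the path at M06-2X/def2-TZVP//B3LYP-D3(BJ)/def2-SVP in the gas phase.

B: Now the shifts of the barrier against the geometry's own level, in the same order.

A: For this saddle point, going from B3LYP-D3(BJ)/def2-SVP to B3LYP/def2-SVP//B3LYP-D3(BJ)/def2-SVP, in electronic energy in the gas phase, raises the barrier, counted from the minimum at the reactant end of the path, by 2.1 kcal/mol.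

B: And the remaining level?

A: There, going from B3LYP-D3(BJ)/def2-SVP to M06-2X/def2-TZVP//B3LYP-D3(BJ)/def2-SVP, in electronic energy in the gas phase, raises the barrier, counted from the minimum at the reactant end of the path, by 2.2 kcal/mol.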